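A tetrahydroisoquinoline, a triazole, a benzene ring and an indole are strung along compound P, `c1cc2c(c[c:2]([C:5](=[O:4])[NH:3][c:6]3c(cccc3)NCc3cn(nn3)CCN3Cc4ccccc4CC3)[nH]2)cc1`. The ring nitrogen of the tetrahydroisoquinoline leads through an ethylene chain to a nitrogen of the triazole. A carbon of the triazole then leads through a methylene group and an amine nitrogen to the benzene ring. On that ring C6, beside the carbon bearing the amine, carries N3. N3 holds H3 and is bonded to the carbonyl carbon C5, which bears O4 and C2, the indole carbon next to the indole nitrogen.

Compound Q, `c1cc([nH]c1)/C=C1\C(=O)Nc2c1c[c:9](N(CC)CC)[c:11]([NH:12][C:8](=[O:7])C)c2`, is built on an oxindole, a benzene ring fused to a lactam. A methine carbon joins a pyrrole by a double bond to the lactam ring. The benzene ring carries a diethylamino group on C9 and, on the neighbouring C11, the nitrogen N12, which holds H12 and the acetyl carbon C8. C8 bears O7 and a methyl group.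

In each the step is a rotation about the carbon-nitrogen bond in an N-aryl amide. Each amide nitrogen holds a hydrogen and an aromatic carbon, and each aromatic carbon has an amino nitrogen on the neighbouring ring carbon. The moving parts differ at the carbonyl carbon, with an indole on C5 and a methyl group on C8. They differ also at that amino nitrogen, secondary in compound P and tertiary in compound Q.

A neural network potential named OrbMol v2 produced structures and energies. The atoms to follow in compound P are H3, C6, O4 and C2, set around the amide bond. At the start H3 of compound P stands on the side of O4, and at the end C6 does. C5-N3 of compound P is 1.38 Å at the start, 1.45 Å at the transition state and 1.36 Å at the end. The group joined through C5-C2 of compound P turns as well.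

The measure is gas-phase electronic energy, from the starting minimum. The rotation meets an 11.6 kcal/mol barrier for compound P. Each barrier comes from one starting conformer only. The second minimum of compound P sits 1.5 kcal/mol above the first.

The atoms to follow in compound Q are H12, C11, O7 and the methyl carbon. The side of O7 of compound Q is held by C11 at the start and by H12 at the end. At the start the torsion angle O7-C8-N12-H12 of compound Q is about 180°, at the transition state 63°, at the end about 15°. The torsion angle O7-C8-N12-C11 of compound Q goes from about 0° at the start to -64° at the saddle point and to about 165° at the end. C8-N12 of compound Q is 1.36 Å at the start, 1.44 Å in the transition structure and 1.38 Å at the end. C8-O7 of compound Q is 1.22 Å at the start, 1.20 Å in the transition state and 1.22 Å at the end. A turn about C11-N12 of compound Q comes with the motion. The twist about C11-N12 (zero when flat) of compound Q reads about 35° at the saddle, against about 0° at the start and about 45° at the end. At the transition state both groups on N12 of compound Q lean toward O7, one on each face of the carbonyl plane. At the saddle point the total of the bond angles around N12 of compound Q comes to about 340°; it is 360° at the start and 355° at the end. The rotation passes through a saddle point 17.1 kcal/mol above the start for compound Q. Each molecule has a single located transition state here, and more may exist. The end of compound Q lies 4.7 kcal/mol above the start. The profile also gives 12.4 kcal/mol for the reverse step of compound Q.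

OrbMol v2 mimics ωB97M-V with def2-TZVPD. Set side by side, the axes to compare are C5-N3 and C8-N12. The barrier of compound Q is 5.5 kcal/mol higher than that of compound P. The groups on the carbonyl carbons and the ring systems beyond them stand apart in the drawings. These are different molecules, so a gap in barrier need not come from the axis alone.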